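`[CH2:4]=[N+:5]=[N-:9].COC[C:7]#[C:8]C`

Let us start at the board with the ring of five atoms in which the bonds change: C4, N5, N9, C8 and C7. Three of them come from one molecule and two from the other. We write the reaction out in full: `[CH2:4]=[N+:5]=[N-:9].COC[C:7]#[C:8]C>>COC[C:7]1=[C:8](C)[N:9]=[N:5][CH2:4]1`. As drawn, from left to right, this step is a 1,3-dipolar cycloaddition of a diazo compound to an alkyne.

Take the left partner, `[CH2:4]=[N+:5]=[N-:9]`. C4 is a methylene carbon, double-bonded to N5, and N5 is double-bonded to N9 as drawn. N5 carries the formal positive charge and N9 the formal negative one, so this chain of three atoms has C4 at one end and N9 at the other. The other partner, `COC[C:7]#[C:8]C`, holds C7 and C8 in a triple bond. C7 carries the methoxymethyl group and C8 the methyl group.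

Now we read across the arrow. Two bonds form: C4-C7 and N9-C8. With C4 joined to C7 and N9 joined to C8, the five atoms close into a ring. C4-N5 drops to a single bond. C7-C8 is drawn triple on the left and double on the right. N5-N9 is drawn double on both sides of the arrow. The formal charges are gone on the right, and the methoxymethyl group and the methyl group stand on neighbouring ring carbons.

With the drawing settled, we want numbers on the board, and we fix what they mean. Unless the sentence names something else, read every energy as electronic energy at B3LYP-D3(BJ)/def2-SVP in the gas phase and every barrier as measured from the complex of the two partners. By bond order is meant the Wiberg bond order in the IAO basis, by charge the IAO charge.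

How high is the transition state above the complex of the two partners? The calculation finds a 20.5 kcal/mol barrier in electronic energy above the complex of the two partners at B3LYP-D3(BJ)/def2-SVP in the gas phase. Beside it stands a 21.3 kcal/mol barrier in electronic energy above the complex of the two partners at ωB97M-V/def2-TZVP//B3LYP-D3(BJ)/def2-SVP in the gas phase.

Where on the way does that transition state lie? The transition state is reached at 31% of the stretch of the path in which the bonds change. The two forming bonds have made 26% of their change in bond order at the transition state, on average: by that measure (under 40% early, over 60% late) it is early; where it lies on the way, in per cent of the stretch, is another measure.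

Now our eyes go to C4 and C7, and to N9 and C8, the atoms of the two new bonds. In the calculation, the point at 48% of the stretch of the path in which the bonds change has an electronic energy at B3LYP-D3(BJ)/def2-SVP in the gas phase of 14.9 kcal/mol above the complex of the two partners, with 2.00 Å for C4-C7 (bond order 0.58), 2.19 Å for N9-C8 (0.45).

We mark C4, C7, N9 and C8 once again. Then the point at 98% of that stretch has an energy of -36.9 kcal/mol, with 1.52 Å for C4-C7 (bond order 1.00), 1.57 Å for N9-C8 (0.98).

From the point at 98% of that stretch the energy has 10.1 kcal/mol yet to fall to the minimum at the product end of the path. The calculation puts the step at a -47.0 kcal/mol reaction energy in electronic energy between the minima at the two ends of the path at B3LYP-D3(BJ)/def2-SVP in the gas phase.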